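`CC[C:4]#[N+:3][CH2-:9].CC(C)(C)[C:5]#[CH:2]>>CC[C:4]1=[N:3][CH2:9][C:5](C(C)(C)C)=[CH:2]1`

`CC[C:4]#[N+:3][CH2-:9].C[Si](C)(C)[C:5]#[CH:2]>>CC[C:4]1=[N:3][CH2:9][C:5]([Si](C)(C)C)=[CH:2]1`

One class holds both reactions shown: taken from left to right as drawn, either one is a 1,3-dipolar cycloaddition of a nitrile ylide to an alkyne.

Both the tert-butyl member and the trimethylsilyl member have the same nitrile ylide on the left-hand side: an ethyl group on C4, C4 triple-bonded to the positively charged N3, and N3 bonded to the methylene carbon C9, which carries the negative formal charge. Its partner there is a terminal alkyne, with a hydrogen on C2 and a triple bond C2-C5. On the right-hand side of each reaction stands one neutral molecule with a five-membered ring, read round as C4, N3, C9, C5, C2. The right-hand side has two bonds that the left-hand side lacks: C4-C2 and C9-C5. No connection between atoms is gone. C2-C5 is drawn as a double bond on the right-hand side, and the carbon-nitrogen triple bond of the ylide as a double bond in the ring. The one group that is changed is the substituent on C5: tert-butyl in the tert-butyl member, trimethylsilyl in the trimethylsilyl member, joined to C5 through a carbon atom and a silicon atom respectively. On each side it stands on C5 itself, an atom of the alkyne triple bond on the left and a ring atom bearing the new bond C9-C5 on the right.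

The level B3LYP-D3(BJ)/def2-SVP and electronic energy are common to the four reaction energies; both reaction energies are defined alike: the difference between the separate, relaxed molecules of the two sides, with the left-hand side subtracted; the structures of reactants and products were optimised once, in the gas phase, and both media use them; a difference of 1.0 kcal/mol or less is too close to call; above that, the lower reaction energy is the more negative or less positive one.

In the gas phase the tert-butyl member shows a reaction energy of -93.2 kcal/mol, the trimethylsilyl member one of -88.1 kcal/mol, so that the tert-butyl member lies 5.1 kcal/mol lower.

The tert-butyl member has a reaction energy of -92.3 kcal/mol in a conductor-like polarizable continuum model of acetonitrile, the trimethylsilyl member one of -86.7 kcal/mol; the difference comes to 5.6 kcal/mol, and the lower value belongs to the tert-butyl member.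

The difference, the trimethylsilyl member's reaction energy less the tert-butyl member's, is itself a reaction energy: that of a formal exchange, the trimethylsilyl member's reaction run forwards and the tert-butyl member's run backwards.

Putting the conductor-like model of acetonitrile in place of the gas phase shifts the tert-butyl member's reaction energy by +0.9 kcal/mol and the trimethylsilyl member's by +1.4 kcal/mol; the difference reads +5.1 kcal/mol in the gas phase and +5.6 kcal/mol in the conductor-like model of acetonitrile and so changes by 0.5 kcal/mol.

In this class, where 330 pairs of 305 reactions are counted, the median shift of a reaction energy is 1.0 kcal/mol in size, the median change of a difference 0.3 kcal/mol; eight in ten differences change by 0.6 kcal/mol or less; 193 pairs can be ranked in the gas phase, and in the conductor-like model of acetonitrile the ranking is unchanged in 177, reversed in none and lost, as too close, in 16; the pairs counted for the class include this pair.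

Given a further pair from this class, estimate the difference in the conductor-like model of acetonitrile by the one in the gas phase; eight times out of ten the two lie within 0.6 kcal/mol; the lower member stays the lower in 177 of 193 pairs that can be ranked; one reaction energy alone shifts by 1.0 kcal/mol in the median, at least double the 0.3 kcal/mol of a difference; whether the continuum model is right in itself, these counts do not say.

This pair: a change of 0.5 kcal/mol in the difference, within the 0.6 kcal/mol that covers eight pairs in ten; the tert-butyl member stays the lower member, in the gas phase and in the conductor-like model of acetonitrile.

How often such an estimate holds was counted on some computed cases of the class; for further cases it may hold less often.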